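`CC(C)/[CH:7]=[S+:2]/[O-:1].COC(=O)CC[C:8]#[CH:6]`

Five atoms make the ring in which the bonds change: C7, S2, O1, C6 and C8. I write the reaction down as drawn: `CC(C)/[CH:7]=[S+:2]/[O-:1].COC(=O)CC[C:8]#[CH:6]>>COC(=O)CC[C:8]1=[CH:6][O:1][S:2][C@@H:7]1C(C)C`. As drawn, from left to right, this step is a 1,3-dipolar cycloaddition of a sulfine (a thiocarbonyl oxide) to an alkyne.

I read the left side. C7 carries a hydrogen and the isopropyl group, and it is doubly bonded to S2, which has a formal plus charge. S2 carries O1, which has a formal minus charge. In the other molecule, C6 is the terminal alkyne carbon with its hydrogen, and C8 carries the chain that ends in the methyl ester.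

Now the right side. C7-C8 is a new bond. O1-C6 is a new bond. C7-S2 drops to a single bond. C8-C6 goes from a triple bond to a double bond. The product is a five-membered ring holding O1, S2, C7, C8 and C6. I commit to this reading and turn to the energy.

How high is the saddle point of this step? How many numbers can one saddle point carry? What changes as I pass from one kind of energy to the next? Where does the step end?

I fix the convention before any number: barriers are counted from the separated molecules; unless something else is named they are given in electronic energy, in the gas phase, at ωB97M-V/def2-TZVP//B3LYP-D3(BJ)/def2-SVP. I start from the bare electronic energy. The calculation gives a barrier in electronic energy above the separated molecules at ωB97M-V/def2-TZVP//B3LYP-D3(BJ)/def2-SVP in the gas phase that comes to 23.0 kcal/mol.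

Now the zero-point vibrations enter. The saddle point then carries a barrier in electronic energy with zero-point energy above the separated molecules at ωB97M-V/def2-TZVP//B3LYP-D3(BJ)/def2-SVP in the gas phase that comes to 24.4 kcal/mol.

I write down a barrier in enthalpy above the separated molecules at ωB97M-V/def2-TZVP//B3LYP-D3(BJ)/def2-SVP in the gas phase that comes to 23.8 kcal/mol.

The quantity I turn to now is the one that enters the rate of a step: the reversible work, at fixed temperature and pressure, of carrying the starting molecules up to the saddle point. The harmonic treatment comes first. The saddle point stands at a barrier in free energy (harmonic, 1 atm) above the separated molecules at ωB97M-V/def2-TZVP//B3LYP-D3(BJ)/def2-SVP in the gas phase that comes to 37.2 kcal/mol. Going from electronic energy to free energy (harmonic, 1 atm) at B3LYP-D3(BJ)/def2-SVP in the gas phase raises the barrier, counted from the separated molecules, by 14.2 kcal/mol.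

Then I change the treatment of the low modes. I now have a barrier in free energy (low modes after Grimme, 1 atm) above the separated molecules at ωB97M-V/def2-TZVP//B3LYP-D3(BJ)/def2-SVP in the gas phase that comes to 38.4 kcal/mol.

Last, I change the standard state, from pressure to concentration, and take each treatment of the low modes again. For the harmonic one I have a barrier in free energy (harmonic, 1 M) above the separated molecules at ωB97M-V/def2-TZVP//B3LYP-D3(BJ)/def2-SVP in the gas phase that comes to 35.3 kcal/mol. For the other I have a barrier in free energy (low modes after Grimme, 1 M) above the separated molecules at ωB97M-V/def2-TZVP//B3LYP-D3(BJ)/def2-SVP in the gas phase that comes to 36.5 kcal/mol.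

Where does the step lead? The path ends with a -45.2 kcal/mol reaction energy in electronic energy between the minima at the two ends of the path at ωB97M-V/def2-TZVP//B3LYP-D3(BJ)/def2-SVP in the gas phase. I also note a -54.8 kcal/mol reaction energy in electronic energy between the minima at the two ends of the path at B3LYP-D3(BJ)/def2-SVP in the gas phase.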